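Which bonds have to be made and broken in `O=[C:1]=[CH:9]/[CH:5]=[C:6](/c1ccncc1)[CH:8]=[CH2:4]>>O=[C:1]1[CH2:4][CH:8]=[C:6](c2ccncc2)[CH:5]=[CH:9]1`? The step drawn here, read from left to right, is a six-electron ring closure of a dienylketene to a cyclohexa-2,4-dienone. You need one new bond, C1-C4, and no bond breaks. What stands on the left? It is an open-chain ketene: C1 carries the oxygen and is doubly bonded to C9, which holds one hydrogen. C9 is singly bonded to C5, and C5 is doubly bonded to C6. C6 bears a pyridine ring, attached through the ring carbon opposite the nitrogen, and it also carries C8. C8 is doubly bonded to C4, a methylene end with two hydrogens. What stands on the right? You see a six-membered ring of C1, C9, C5, C6, C8 and C4, in which C1 is a ketone carbon bonded to both C9 and C4. Where do the double bonds sit now? C1-C9, C5-C6 and C8-C4 each drop to a single bond, while C9-C5 and C6-C8 each rise to a double bond. Nothing was optimised in a solvent model: the gas-phase geometries are kept, and the energy in such a model is computed on them as they are; barriers are told in electronic energy, at B3LYP-D3(BJ)/def2-SVP; each barrier stands above the minimum at the reactant end of the path. This step's barrier is 6.8 kcal/mol in the gas phase and 6.5 kcal/mol in a conductor-like polarizable continuum model of toluene; the shift with the change of medium is -0.3 kcal/mol. With 67 steps of this class counted, the median of the shifts is -0.2 kcal/mol, and -0.3 kcal/mol to -0.1 kcal/mol is the span of eight in ten; this step, itself counted, lies at the lower edge of that span. Turning to a further step of this class, the class's rule gives that step's barrier in the conductor-like model of toluene as the one in the gas phase less 0.2 kcal/mol, in most cases within 0.1 kcal/mol, the span's greatest distance from the median; that margin is on the change of medium alone. For the step at hand, 6.8 kcal/mol less 0.2 kcal/mol gives 6.6 kcal/mol; the calculation in the conductor-like model of toluene gives 6.5 kcal/mol, and that leaves 0.1 kcal/mol, inside the margin; without the 0.2 kcal/mol of the rule the gap is 0.3 kcal/mol.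

How often such an estimate holds was counted on some computed cases of the class; for further cases it may hold less often.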